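Which bonds have to be made and broken here? You can read them off the drawing: `C/[N:4]=[C:2](\c1ccoc1)[N:7]=[N+:6]=[N-:5]>>C[n:4]1[c:2](-c2ccoc2)[n:7][n:6][n:5]1`. As drawn, from left to right, this step is an azide-tetrazole ring closure. One new bond has to be made, N4-N5, and no bond has to be broken. Where do those two nitrogens stand in the reactant? N4 carries a methyl group and is double-bonded to C2. C2 also carries a furan ring, attached through a ring carbon that is not bonded to the ring oxygen, and it holds N7, the inner nitrogen of the azide group. N6 is the central azide nitrogen, with a formal positive charge, and N5 is the end nitrogen, with a formal negative charge. What does the new bond make? It closes a five-membered ring of N4, C2, N7, N6 and N5, and the product carries no formal charges. In that ring, N4-C2 drops to a single bond and C2-N7 gains double-bond character. N4 now has three neighbours: the methyl carbon, C2 and N5. Barriers are told in electronic energy, at B3LYP-D3(BJ)/def2-SVP; no structure was relaxed in a solvent model: each such model acts on the gas-phase geometries as they are; a barrier is counted from the reactant at its lowest located minimum. The barrier of this step is 13.7 kcal/mol in the gas phase, 13.1 kcal/mol in a conductor-like polarizable continuum model of acetonitrile, and the shift is -0.6 kcal/mol. With 414 steps of this class counted, the median shift of the barrier is -1.2 kcal/mol; eight of ten lie between -1.8 kcal/mol and -0.5 kcal/mol; this step is one of the counted; it lies within that span. For a further step that belongs to this class, the class's rule gives that step's barrier in the conductor-like model of acetonitrile as the one in the gas phase less 1.2 kcal/mol, the margin being 0.7 kcal/mol, the span's greatest distance from the median; the margin is on the shift alone, not on how true the continuum model is; with 0.7 kcal/mol of margin on 1.2 kcal/mol, eight cases of ten share the sign of the shift, while its size runs from -1.8 kcal/mol to -0.5 kcal/mol. On the present step 13.7 kcal/mol less 1.2 kcal/mol comes out at 12.5 kcal/mol; in the conductor-like model of acetonitrile the calculation finds 13.1 kcal/mol; the gap, 0.6 kcal/mol, lies inside the margin; the barrier in the gas phase, left as it is, lies just as far from the value computed in the conductor-like model of acetonitrile, 0.6 kcal/mol.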